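Step as drawn: `O=[c:5]1[o:9][c:1](-c2ccc(Br)s2)[n:3][s:8]1>>O=[C:5]=[O:9].Brc1ccc([C:1]#[N+:3][S-:8])s1`.

The step drawn here, read from left to right, is a loss of carbon dioxide from a 1,3,4-oxathiazol-2-one to a nitrile sulfide.

Bonds to account for: C1-O9 breaks and S8-C5 breaks, two ring bonds, and these cut the carbonyl unit out of the ring. The product side has no new connection between atoms that were apart on the reactant side. The reactant is one neutral molecule, a five-membered ring of two carbons, a nitrogen, an oxygen and a sulfur, with a carbonyl oxygen outside the ring. C5 is the carbonyl carbon, bonded to O9 and S8. C1 is bonded to O9 and N3 and carries a thiophene ring, attached through a carbon next to the thiophene sulfur, with bromine on the other carbon next to that sulfur. The product side has two molecules. Carbon dioxide holds C5, O9 and the former carbonyl oxygen, and C5-O9 rises to a double bond. The other molecule is the nitrile sulfide. There, C1-N3 is drawn as a triple bond, N3 carries a formal plus charge, and S8, now terminal, carries a formal minus charge.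

All energies are electronic energies in the gas phase; the geometries come from B3LYP-D3(BJ)/def2-SVP and stay the same at both levels; a reaction energy is the difference between the separate, relaxed molecules of the two sides.

From M06-2X/def2-TZVP to ωB97M-V/def2-TZVP this step's reaction energy goes from 17.5 kcal/mol to 22.5 kcal/mol; the shift is +5.0 kcal/mol.

Over 261 counted steps of this class, the shift has a median of +4.7 kcal/mol, eight of ten from +4.4 kcal/mol to +5.0 kcal/mol; this step is among those counted and lies at the upper end of that span.

For a further step in this class, the class's rule gives that step's reaction energy at ωB97M-V/def2-TZVP as the one at M06-2X/def2-TZVP plus 4.7 kcal/mol; 0.3 kcal/mol is the margin (how far that span reaches from its median); that margin is on the change of level alone.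

On this step: 17.5 kcal/mol plus 4.7 kcal/mol gives 22.2 kcal/mol; the value computed at ωB97M-V/def2-TZVP is 22.5 kcal/mol; the difference, 0.3 kcal/mol, is inside the margin.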